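`CC1(C)Cc2c(csc2-c2cc[nH]n2)[C:2](=[O:6])C1.[IrH+:7]<-1<-2<-3<-45(<-[cH]6[cH]4[cH]3[cH-]1[cH]26)<-[NH:1](CC[O:5]5)C`

We begin with the organic partner, a ketone. Its carbonyl carbon C2 sits in a six-membered ring that carries two methyl groups on one carbon and shares an edge with a thiophene, and that thiophene bears a pyrazole. Beside it on the board we put the iridium hydride complex, and we write the whole step out: `CC1(C)Cc2c(csc2-c2cc[nH]n2)[C:2](=[O:6])C1.[IrH+:7]<-1<-2<-3<-45(<-[cH]6[cH]4[cH]3[cH-]1[cH]26)<-[NH:1](CC[O:5]5)C>>CC1(C)Cc2c(csc2-c2cc[nH]n2)[C@@H:2]([OH:6])C1.[Ir+:7]<-1<-2<-3<-45(<-[cH]6[cH]1[cH-]2[cH]4[cH]63)[O:5]CC[N:1]5C`

At the start and at the end the two drawn molecules lie together as a single complex. Both energies and geometries are those of the neural network potential OrbMol v2. Arrows in the drawing mark atoms through which ligands lend electrons to the metal, and neighbouring carbons with arrows are held side-on as one unit. At the start Ir7 carries cyclopentadienyl and an amino alkoxide. We read H7 on Ir7 and H1 on N1, and N1 also carries a methyl group and reaches O5 through a chain of two carbons, which closes a five-membered ring with Ir7. The whole is neutral, as the charges drawn on the metal and on its ring cancel. In kind, the step is a transfer of two hydrogens, one from iridium and one from nitrogen, to a carbonyl group. In the drawing C2-H7 and O6-H1 form, and Ir7-H7 and N1-H1 break. The drawing ends in an alcohol with one drawn configuration at C2, and on the metal side N1 keeps its methyl group and its chain to O5.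

Which way round do the partners sit? In the arrangement computed, the aromatic ring on C2 faces the ring ligand of Ir7. Do H7 and H1 move in step? At the saddle point the hydride lies nearer to carbon than to the metal but still bridges both, and the proton is on the move.

We take the hydride first. Ir7-H7 is 1.59 Å in the first minimum and 1.88 Å at the saddle, and at the saddle point C2-H7 is 1.23 Å, in the second minimum 1.10 Å. Now we follow the proton. N1-H1 is 1.02 Å in the first minimum and 1.21 Å at the saddle point, and in the second minimum O6-H1 measures 0.97 Å. The saddle-point length of O6-H1 is left out, as the method fixes it less well. We look at the carbonyl as well. O6-C2 passes from 1.22 Å through 1.33 Å at the transition state to 1.41 Å. Now we turn to the ring that holds the metal. In the first minimum Ir7-N1 is 2.14 Å, at the transition state 2.08 Å, in the second minimum 1.95 Å, and Ir7-O5 goes from 2.05 Å in the first minimum to 2.00 Å at the saddle and to 1.96 Å in the second minimum. We finish the geometry with the paths of the travelling hydrogens. The angle Ir7-H7-C2 is 147° at the saddle point, and at the saddle point the angle N1-H1-O6 comes to 169°.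

Now we turn to the energies. OrbMol v2 imitates ωB97M-V/def2-TZVPD; a small network taught at that level on like steps corrected its electronic energies. Zero-point energy is missing from the electronic energies, and a hydrogen moves in this step. What does the climb cost, and where does it end? Energies are gas-phase electronic energy, counted from the starting minimum. We read a barrier of 25.8 kcal/mol. The barrier is counted from a single arrangement and conformer of the partners, and a lower one is not ruled out. The step ends 12.1 kcal/mol above its start, and we note a return barrier of 13.7 kcal/mol. The remaining steps of the cycle were not calculated.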